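The question is which bonds change in `COC(OC)[C:9](=O)[O:1]/[CH:3]=[CH:4]\[CH:5]=[N:7]\C>>COC(OC)[C:9](=O)[N:7](C)/[CH:5]=[CH:4]\[CH:3]=[O:1]`, and what barrier the calculation gives for this step. The carbonyl carbon C9 bears a dimethoxymethyl group and is bonded to O1, and O1 sits on the alkene carbon C3. At the other end of the chain, C5 carries a double bond to N7, and N7 bears a methyl group. As drawn, from left to right, this step is a 1,5-shift of an acyl group from oxygen to nitrogen. The reactant is an enol ester through O1 and an imine through N7; C4 is the second alkene carbon and is joined to C5 by a single bond. C3, C4 and C5 each bear one hydrogen. At C9, N7-C9 forms and O1-C9 breaks. Along the chain between O1 and N7, C3-O1 rises to a double bond, C4-C3 drops to a single bond, C5-C4 rises to a double bond, and N7-C5 drops to a single bond. The product is an amide at C9, whose nitrogen N7 bears the methyl group and C5, and an aldehyde at C3, with O1 as its carbonyl oxygen. Barriers from the reactant at its lowest located minimum, in electronic energy, in the gas phase, on geometries optimised at B3LYP-D3(BJ)/def2-SVP. From B3LYP/def2-SVP to B3LYP-D3(BJ)/def2-SVP this step's barrier goes from 12.8 kcal/mol to 7.7 kcal/mol: by -5.1 kcal/mol. Eight of ten of the 146 steps of its class computed alike show a move between -4.8 kcal/mol and -0.8 kcal/mol, with a median of -3.3 kcal/mol: this step lies under the lower end of that span. For a next step of this class computed alike, add the class's median to its barrier at B3LYP/def2-SVP and allow 2.5 kcal/mol either way for the barrier at B3LYP-D3(BJ)/def2-SVP: in the class itself that held for eight of ten or more of the steps. This step's own two misses: 5.1 kcal/mol with nothing added, 1.8 kcal/mol with the median added (9.5 kcal/mol against 7.7 kcal/mol); the second is within the allowance; that allowance is the span's longer side from the median: a step can lie beyond the end nearer the median and within the allowance. This step is one of the 146 steps counted.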